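`C=[N:1]/C=[C:4](/C)[C:6](=C)C`

Bonds to track, C6-N1 to make and C4-C6 to break, in this reaction: `C=[N:1]/C=[C:4](/C)[C:6](=C)C>>C=[N+:1](/C=[C-:4]/C)[C:6](=C)C`. The class of this step gathers steps that start from one molecule, drawn from two public data sets and recomputed alike, in each of which, as here, a carbon-nitrogen bond forms and a carbon-carbon bond breaks. In the steps of one class the same bonds change and the same ones share an atom; the members have at most 10 non-hydrogen atoms.

The reactant is an open chain of eight heavy atoms, seven carbons and one nitrogen, with no ring and no formal charge. N1 is an imine nitrogen: it carries a double bond to a terminal methylene carbon and a single bond to an unlabelled methine carbon. That methine carbon is double-bonded to C4, and N1 and C4 are the two ends of a three-atom stretch of the chain. C4 holds a methyl group and is joined to C6 by the single bond that has to go. C6 is the attachment carbon of an isopropenyl group, carrying a methyl group and a double bond to a terminal methylene carbon. In the step C4-C6 breaks and C6-N1 forms, with C6 passing from one end of that three-atom stretch to the other and taking its methyl and methylene with it. N1 now bears three substituents, the isopropenyl group among them, and a formal positive charge. C4, left with the methyl group and the double bond to the methine carbon, bears a formal negative charge.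

Geometries from B3LYP-D3(BJ)/def2-SVP; on them electronic energies in the gas phase, barriers from the minimum at the reactant end of the path. 82.0 kcal/mol at B3LYP-D3(BJ)/def2-SVP, 82.2 kcal/mol at ωB97M-V/def2-TZVP: this step's barrier moves by +0.2 kcal/mol between the two. For that change the class's median is -1.9 kcal/mol over 297 steps computed alike; eight of ten lie between -5.2 kcal/mol and +5.7 kcal/mol; this step lies inside that span. The class moves by -1.9 kcal/mol in the median, by less than its allowance; on a single step the median may help or not; what carries over to a next step computed alike is the barrier at B3LYP-D3(BJ)/def2-SVP plus the class's median, with an allowance of 7.6 kcal/mol, as an estimate of the barrier at ωB97M-V/def2-TZVP: in the class itself that held for eight of ten or more of the steps. On this step itself the barrier at B3LYP-D3(BJ)/def2-SVP lies 0.2 kcal/mol from the one at ωB97M-V/def2-TZVP; the median added brings it to 80.1 kcal/mol, 2.1 kcal/mol away: within the allowance; on this step the median added makes the miss larger, not smaller. The 297 steps counted include this step.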